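`CC[C:5]#[N+:4][CH2-:7].CC(=O)O[CH:9]=[CH2:3]`

A: How high is the barrier of this step, and how far does that number differ from one level of theory to another?

B: The bonds to make are C5-C3 and C7-C9, in `CC[C:5]#[N+:4][CH2-:7].CC(=O)O[CH:9]=[CH2:3]>>CC[C:5]1=[N:4][CH2:7][C@@H:9](OC(C)=O)[CH2:3]1`, and no bond is drawn as breaking. Look at the partners. C5 carries the ethyl group and is joined to N4, which also holds the methylene end C7. In the alkene, C3 is the bare methylene end and C9 carries the acetoxy group. C3-C9 drops to a single bond, and N4-C5 drops from a triple to a double bond. The product holds a ring of five atoms: C5, N4, C7, C9 and C3. As drawn, from left to right, this step is a 1,3-dipolar cycloaddition of a nitrile ylide to an alkene.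

The saddle point and the minima on both sides were optimised at B3LYP-D3(BJ)/def2-SVP, and every other level here is a single point on those structures. How high does the saddle point stand above the separated molecules? What is the energy of the whole step? And how far does each number differ when the level changes? Unless something else is named, an energy here is an electronic energy at B3LYP-D3(BJ)/def2-SVP in the gas phase and a barrier is counted from the separated molecules.

The climb to the saddle point comes to a 3.1 kcal/mol barrier above the separated molecules, in electronic energy at B3LYP-D3(BJ)/def2-SVP in the gas phase. Across the whole step, the calculation gives a reaction energy that comes to -72.9 kcal/mol between the separate, relaxed molecules of the two sides, in electronic energy at B3LYP-D3(BJ)/def2-SVP in the gas phase.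

Now change the basis set and leave the rest of the level's name as it is. On the same structures, the climb is a 4.7 kcal/mol barrier above the separated molecules, in electronic energy at B3LYP-D3(BJ)/def2-TZVP//B3LYP-D3(BJ)/def2-SVP in the gas phase. The whole step comes with a reaction energy that comes to -68.5 kcal/mol between the separate, relaxed molecules of the two sides, in electronic energy at B3LYP-D3(BJ)/def2-TZVP//B3LYP-D3(BJ)/def2-SVP in the gas phase. Set against B3LYP-D3(BJ)/def2-SVP, B3LYP-D3(BJ)/def2-TZVP//B3LYP-D3(BJ)/def2-SVP raises the barrier, counted from the separated molecules, by 1.6 kcal/mol; both barriers are in electronic energy in the gas phase.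

Next, return to the basis set of the geometry's own level and change the functional. The climb is then a 2.1 kcal/mol barrier above the separated molecules, in electronic energy at PBE0-D3(BJ)/def2-SVP//B3LYP-D3(BJ)/def2-SVP in the gas phase. For the whole step there is a reaction energy that comes to -83.0 kcal/mol between the separate, relaxed molecules of the two sides, in electronic energy at PBE0-D3(BJ)/def2-SVP//B3LYP-D3(BJ)/def2-SVP in the gas phase. Set against B3LYP-D3(BJ)/def2-SVP, PBE0-D3(BJ)/def2-SVP//B3LYP-D3(BJ)/def2-SVP moves the barrier, counted from the separated molecules, by 1.0 kcal/mol: the two values count as about the same; both barriers are in electronic energy in the gas phase.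

Two levels remain, and each differs from the geometry's own level in both functional and basis set. Take M06-2X/6-311+G(d,p) next. The climb there is a 4.7 kcal/mol barrier above the separated molecules, in electronic energy at M06-2X/6-311+G(d,p)//B3LYP-D3(BJ)/def2-SVP in the gas phase. The whole step comes with a reaction energy that comes to -78.7 kcal/mol between the separate, relaxed molecules of the two sides, in electronic energy at M06-2X/6-311+G(d,p)//B3LYP-D3(BJ)/def2-SVP in the gas phase. Set against B3LYP-D3(BJ)/def2-SVP, M06-2X/6-311+G(d,p)//B3LYP-D3(BJ)/def2-SVP raises the barrier, counted from the separated molecules, by 1.6 kcal/mol; both barriers are in electronic energy in the gas phase.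

The remaining level is ωB97X-D/def2-TZVP. Its climb is a 7.0 kcal/mol barrier above the separated molecules, in electronic energy at ωB97X-D/def2-TZVP//B3LYP-D3(BJ)/def2-SVP in the gas phase. Across the whole step, it gives a reaction energy that comes to -77.9 kcal/mol between the separate, relaxed molecules of the two sides, in electronic energy at ωB97X-D/def2-TZVP//B3LYP-D3(BJ)/def2-SVP in the gas phase. Set against B3LYP-D3(BJ)/def2-SVP, ωB97X-D/def2-TZVP//B3LYP-D3(BJ)/def2-SVP raises the barrier, counted from the separated molecules, by 3.9 kcal/mol; both barriers are in electronic energy in the gas phase.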